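`O=c1o[cH:3][cH:6][cH:9][cH:7]1.O=[N+]([O-])/[CH:8]=[CH:4]/C1CC1>>O=C1O[C@@H:3]2[CH:6]=[CH:9][C@H:7]1[C@@H:8]([N+](=O)[O-])[C@@H:4]2C1CC1`

`O=c1o[cH:3][cH:6][cH:9][cH:7]1.CC/[CH:4]=[CH:8]/[N+](=O)[O-]>>CC[C@H:4]1[C@H:3]2OC(=O)[C@H:7]([CH:9]=[CH:6]2)[C@@H:8]1[N+](=O)[O-]`

As drawn, from left to right, either reaction is a Diels-Alder reaction of a 2-pyrone with an alkene.

What stays the same in the cyclopropyl member and the ethyl member is the pyrone: a six-membered ring of five carbons and one oxygen, with a carbonyl group on a carbon next to the ring oxygen. Its diene runs C3, C6, C9, C7; C3 is bonded to the ring oxygen and C7 to the carbonyl carbon. The alkene partner also keeps its core in both members, a carbon-carbon double bond C8-C4 with a nitro group on C8. In both reactions C7-C8 forms and C3-C4 forms. As drawn, no bond breaks. C6-C3, C7-C9 and C8-C4 each drop to a single bond, and C9-C6 rises to a double bond. The one group that is changed stands on C4: a cyclopropyl ring, bonded through one of its three carbons, in the cyclopropyl member, and an ethyl group in the ethyl member. C4 gains a bond in the reaction, so the changed group sits directly on a reacting atom, and that atom is bonded to C8, which gains a bond as well. Each product is a bridged bicyclic lactone. The carbocycle closed by the new bonds holds C3, C6, C9, C7, C8 and C4, and the ring oxygen and the carbonyl carbon bridge C3 and C7. The nitro group remains on C8, and the changed group remains on C4.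

The energies at both levels rest on the geometries optimised at B3LYP-D3(BJ)/def2-SVP; the kind of energy and the medium stay the same throughout: electronic energy, in the gas phase; both members' barriers are counted from the separated molecules; two barriers that lie 1.0 kcal/mol or less apart count as too close to call.

The cyclopropyl member comes to a barrier of 27.0 kcal/mol at B3LYP/def2-SVP, the ethyl member to one of 25.6 kcal/mol; the gap is 1.4 kcal/mol, and the lower barrier is the ethyl member's.

At B3LYP-D3(BJ)/def2-SVP one finds a barrier of 15.0 kcal/mol for the cyclopropyl member and of 14.1 kcal/mol for the ethyl member; at 0.9 kcal/mol apart the two are too close to call.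

From B3LYP/def2-SVP to B3LYP-D3(BJ)/def2-SVP the cyclopropyl member's barrier moves by -12.0 kcal/mol and the ethyl member's by -11.5 kcal/mol; the gap, the ethyl member's barrier less the cyclopropyl member's, goes from -1.4 kcal/mol to -0.9 kcal/mol: a move of 0.5 kcal/mol.

Over 178 counted pairs, made of 125 reactions of this class, a single barrier moves by a median of 11.0 kcal/mol, the gap of a pair by a median of 0.8 kcal/mol, signs left aside; eight of ten gaps stay within 1.4 kcal/mol; where the gap is called at B3LYP/def2-SVP, in 122 pairs, the order holds at B3LYP-D3(BJ)/def2-SVP in 107, turns in 1 and is too close to call in 14; this pair is one of those counted.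

If a further pair of this class is in question, what the gap is at B3LYP/def2-SVP serves as the estimate at B3LYP-D3(BJ)/def2-SVP, and eight of ten stay within 1.4 kcal/mol of that; against a gap's 0.8 kcal/mol, a barrier's own median move is 11.0 kcal/mol: twice as much or more; these numbers are on the change of level alone, not on how true either level is.

This pair's gap moves by 0.5 kcal/mol, within the allowance of 1.4 kcal/mol; the ethyl member has the lower barrier at B3LYP/def2-SVP; at B3LYP-D3(BJ)/def2-SVP the two are too close to call.

How often such an estimate holds was counted on some computed cases of the class; for further cases it may hold less often.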